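The fluoro member: `C[C:6]1=[CH:4][CH:8]=[CH:7]C1.FC[CH:9]=[O:2]>>C[C@@:6]12C[C@@H:7]([CH:8]=[CH:4]1)[O:2][C@H:9]2CF`. The difluoromethyl member: `C[C:6]1=[CH:4][CH:8]=[CH:7]C1.FC(F)C[CH:9]=[O:2]>>C[C@:6]12C[C@H:7]([CH:8]=[CH:4]1)[O:2][C@@H:9]2CC(F)F`.

Taken from left to right as drawn, each of the two reactions is a hetero-Diels-Alder reaction of a diene with a heterodienophile.

The single change between the two structures is one group: the fluoro member carries a fluorine atom on the methylene carbon attached to C9, and the difluoromethyl member carries a difluoromethyl group on that same carbon. On the left-hand side of each reaction stand two molecules: a cyclopentadiene with a methyl group on C6, its double bonds being C6-C4 and C8-C7, and an aldehyde with its carbonyl between C9 and O2. On the right-hand side stands one bicyclic ether. In both members it has two new bonds, C6-C9 and C7-O2. C4-C8 rises to a double bond. C6-C4, C8-C7 and C9-O2 each drop to a single bond. A six-membered ring runs through C6, C4, C8, C7, O2 and C9, and the ring methylene of the cyclopentadiene bridges C6 and C7. On the left-hand side the changed group stands one carbon away from C9, the carbonyl carbon. On the right-hand side it stands one carbon away from C9, now a ring carbon bonded to O2 and C6.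

Neither the kind of energy nor the medium changes: each number is an electronic reaction energy in the gas phase; the four numbers rest on the structures optimised at B3LYP-D3(BJ)/def2-SVP; for both members the reaction energy is taken between the separate, relaxed molecules of the two sides, right-hand side less left-hand side; reaction energies are ranked with their signs, the more negative being the lower, and not ranked at 1.0 kcal/mol or less apart.

The reaction energies at B3LYP-D3(BJ)/def2-SVP are -13.1 kcal/mol (the fluoro member) and -11.8 kcal/mol (the difluoromethyl member); the difference comes to 1.3 kcal/mol, and the lower value belongs to the fluoro member.

The fluoro member's reaction energy at ωB97M-V/def2-TZVP amounts to -14.7 kcal/mol, the difluoromethyl member's to -14.6 kcal/mol; the two differ by 0.1 kcal/mol: too close to call.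

Run the difluoromethyl member's reaction forwards and the fluoro member's backwards, on paper: the energy of that exchange is the difluoromethyl member's reaction energy less the fluoro member's.

On going from B3LYP-D3(BJ)/def2-SVP to ωB97M-V/def2-TZVP the reaction energy of the fluoro member shifts by -1.6 kcal/mol, the one of the difluoromethyl member by -2.8 kcal/mol; the difference was +1.3 kcal/mol and becomes +0.1 kcal/mol: a change of 1.2 kcal/mol.

Within the class (1,499 counted pairs from 1,358 reactions), a pair's difference changes by a median of 0.5 kcal/mol, against 1.3 kcal/mol for a reaction energy alone, both as sizes; in eight pairs out of ten the change is 1.3 kcal/mol or less; 1,075 pairs can be ranked at B3LYP-D3(BJ)/def2-SVP, and at ωB97M-V/def2-TZVP the ranking is unchanged in 960, reversed in 2 and lost, as too close, in 113; this pair was itself counted for the class.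

On a further pair from this class, carry the difference at B3LYP-D3(BJ)/def2-SVP over unchanged; eight times out of ten the difference at ωB97M-V/def2-TZVP lies within 1.3 kcal/mol of that; in 960 of the 1,075 ranked pairs the lower member stays the same; for a single reaction energy the median shift is 1.3 kcal/mol: at least twice a difference's 0.5 kcal/mol; the counts compare one setting with the other and give no verdict on either level.

Held against that rule, this pair's difference changes by 1.2 kcal/mol, within the rule's 1.3 kcal/mol; at B3LYP-D3(BJ)/def2-SVP the lower reaction energy belongs to the fluoro member; at ωB97M-V/def2-TZVP the call is too close.

How often such an estimate holds was counted on some computed cases of the class; for further cases it may hold less often.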